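`C[C:2](C)([S@@+:4](c1ccc(C#N)cc1)[CH2-:1])[CH3:6]>>N#Cc1ccc([S:4][CH3:1])cc1.C[C:2](C)=[CH2:6]`

`C[C:2](C)([S@+:4](c1ccc(Br)cc1)[CH2-:1])[CH3:6]>>Brc1ccc([S:4][CH3:1])cc1.C[C:2](C)=[CH2:6]`

The pair shown is made of two reactions of a single class: each time, from left to right as drawn, an alpha',beta elimination of a free sulfonium ylide over five centres, the ylide carbon taking the beta hydrogen, giving an alkene and a sulfide.

In both the 4-cyanophenyl member and the 4-bromophenyl member, the left-hand side is a single molecule, a sulfonium ylide with a formal positive charge on S4 and a formal negative charge on C1. S4 is bonded to three carbons: C1, C2 and a carbon of the aryl ring. C2 is the central carbon of a tert-butyl group, and C6, which carries H6, is one of that group's three methyl carbons. Each right-hand side holds two uncharged molecules. One is a sulfide in which S4 carries the aryl ring and C1, a methyl carbon bearing the former H6. The other is an alkene, identical in both members, with C2 and C6 as its doubly bonded carbons. The right-hand side has one new bond, H6-C1. H6-C6 and C2-S4 are gone, and C6-C2 rises to a double bond. The one group changed between the members is the ring substituent, a cyano group in the 4-cyanophenyl member and a bromine atom in the 4-bromophenyl member. On the left-hand side it stands on the ring carbon opposite the one bonded to S4, at a distance from every atom whose bonds change. On the right-hand side it stands at that same ring position in the sulfide.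

A difference of 1.0 kcal/mol or less is too close to call; above that, the lower reaction energy is the more negative or less positive one; for both members the reaction energy is taken between the separate, relaxed molecules of the two sides, right-hand side less left-hand side; neither kind of energy has structures of its own: structures and harmonic frequencies are those of B3LYP-D3(BJ)/def2-SVP; the reaction energies compared come from the single level B3LYP-D3(BJ)/def2-SVP, for the gas phase; zero-point correction means adding, for each molecule, the energy that its harmonic vibrations keep at absolute zero. Taken in electronic energy, the reaction energy is -34.2 kcal/mol in the 4-cyanophenyl member's case and -33.0 kcal/mol in the 4-bromophenyl member's; the difference comes to 1.2 kcal/mol, and the lower value belongs to the 4-cyanophenyl member. In the zero-point-corrected energy, -35.2 kcal/mol is computed as the reaction energy of the 4-cyanophenyl member, -34.0 kcal/mol as that of the 4-bromophenyl member: a difference of 1.2 kcal/mol, and the 4-cyanophenyl member lies lower. Subtracting the 4-cyanophenyl member's reaction energy from the 4-bromophenyl member's gives the energy of a formal exchange: the 4-bromophenyl member's reaction forwards, the 4-cyanophenyl member's backwards. The shifts from electronic energy to the zero-point-corrected energy are -1.0 kcal/mol (the 4-cyanophenyl member) and -1.0 kcal/mol (the 4-bromophenyl member): the difference stays at +1.2 kcal/mol, the same to the tenth. For 45 counted pairs from 38 reactions of the class, one reaction energy shifts by 1.0 kcal/mol and a pair's difference by 0.2 kcal/mol (median sizes); in eight pairs out of ten the difference changes by 0.4 kcal/mol at most; a lower member is named in electronic energy in 33 pairs; in the zero-point-corrected energy that member stays lower in 32, gives way in none, and the call is too close in 1; the pairs counted for the class include this pair. If a pair is a new one of this class, the difference in the zero-point-corrected energy can be put equal to the one in electronic energy, a rule that is off by 0.4 kcal/mol or less eight times out of ten; of the 33 ranked pairs the ranking survives in 32; one reaction energy alone shifts by 1.0 kcal/mol in the median, at least double the 0.2 kcal/mol of a difference; whether the harmonic treatment is right in itself, these counts do not say. The rule holds exactly here: the difference is the same to the tenth at both settings; in electronic energy as in the zero-point-corrected energy, the lower reaction energy belongs to the 4-cyanophenyl member.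

How often such an estimate holds was counted on some computed cases of the class; for further cases it may hold less often.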